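`C[C:7]#[N+:2][S-:8].CC(C)(C)[C:5]#[CH:6]>>CC(C)(C)[c:5]1[c:7](C)[n:2][s:8][cH:6]1`

`FC(F)(F)[C:7]#[N+:2][S-:8].CC(C)(C)[C:5]#[CH:6]>>CC(C)(C)[c:5]1[c:7](C(F)(F)F)[n:2][s:8][cH:6]1`

One class holds both reactions shown: taken from left to right as drawn, either one is a 1,3-dipolar cycloaddition of a nitrile sulfide to an alkyne.

The single change between the two structures is the group on C7: a methyl group in the methyl member, a trifluoromethyl group in the trifluoromethyl member. On the left-hand side of each reaction stand two molecules. One is the nitrile sulfide, an open chain C7, N2, S8 with a triple bond C7-N2, a formal positive charge on N2 and a formal negative charge on S8. The other is the alkyne, with a triple bond C5-C6, a tert-butyl group on C5 and a hydrogen on C6. On the right-hand side of each stands one molecule, a five-membered ring that runs C5, C7, N2, S8, C6 and closes back on C5. The right-hand side has two bonds that the left-hand side lacks: C7-C5 and S8-C6. No link between two atoms is gone. C7-N2 and C5-C6, triple on the left-hand side, are ring bonds on the right, double when the ring is written with localised bonds, and the formal charges on N2 and S8 are gone. The changed group sits on C7 on both sides, directly on an atom whose bonds change: at the end of the open chain on the left-hand side, and on the ring carbon between N2 and C5 on the right.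

Neither the kind of energy nor the medium changes: each number is an electronic reaction energy in the gas phase; both reaction energies are defined alike: the difference between the separate, relaxed molecules of the two sides, with the left-hand side subtracted; a difference of 1.0 kcal/mol or less is too close to call; above that, the lower reaction energy is the more negative or less positive one; the same structures, those optimised at B3LYP-D3(BJ)/def2-SVP, are used at both levels.

At B3LYP-D3(BJ)/def2-SVP the reaction energy of the methyl member is -76.7 kcal/mol and that of the trifluoromethyl member -87.7 kcal/mol; the difference comes to 11.0 kcal/mol, and the lower value belongs to the trifluoromethyl member.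

The methyl member's reaction energy at ωB97M-V/def2-TZVP amounts to -81.8 kcal/mol, the trifluoromethyl member's to -94.2 kcal/mol, so that the trifluoromethyl member lies 12.4 kcal/mol lower.

The difference, the trifluoromethyl member's reaction energy less the methyl member's, is what a formal exchange would cost or give: the trifluoromethyl member's reaction forwards together with the methyl member's backwards.

Between B3LYP-D3(BJ)/def2-SVP and ωB97M-V/def2-TZVP the shifts in reaction energy are -5.1 kcal/mol for the methyl member, -6.5 kcal/mol for the trifluoromethyl member: the difference goes from -11.0 kcal/mol to -12.4 kcal/mol, a change of 1.4 kcal/mol.

From 325 reactions of this class 434 pairs were formed and counted: this change of level shifts a reaction energy by 6.5 kcal/mol and the difference within a pair by 0.5 kcal/mol, median sizes; in eight pairs out of ten the difference changes by at most 1.1 kcal/mol; a lower member is named at B3LYP-D3(BJ)/def2-SVP in 229 pairs; at ωB97M-V/def2-TZVP that member stays lower in 199, gives way in 6, and the call is too close in 24; the pairs counted for the class include this pair.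

On a further pair from this class, take the difference at ωB97M-V/def2-TZVP to be its value at B3LYP-D3(BJ)/def2-SVP: within 1.1 kcal/mol of that value eight times out of ten; in 199 of the 229 ranked pairs the lower member stays the same; a difference changes by 0.5 kcal/mol in the median, a reaction energy on its own shifts by 6.5 kcal/mol: at least twice as much; the counts compare one setting with the other and give no verdict on either level.

Held against that rule, this pair's difference changes by 1.4 kcal/mol, outside the rule's 1.1 kcal/mol; and the trifluoromethyl member keeps the lower reaction energy from B3LYP-D3(BJ)/def2-SVP to ωB97M-V/def2-TZVP.

How often such an estimate holds was counted on some computed cases of the class; for further cases it may hold less often.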